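`CC(=O)/[CH:7]=[CH:5]/[CH:4]=[CH2:9].C=C[CH:2]=[O:6]>>C=C[C@H:2]1[CH2:9][CH:4]=[CH:5][C@@H:7](C(C)=O)[O:6]1`

`C/[CH:7]=[CH:5]/[CH:4]=[CH2:9].C=C[CH:2]=[O:6]>>C=C[C@@H:2]1[CH2:9][CH:4]=[CH:5][C@H:7](C)[O:6]1`

The pair shown is made of two reactions of a single class: from left to right as drawn, a hetero-Diels-Alder reaction of a diene with a heterodienophile each time.

Same in the acetyl member and the methyl member: one partner on the left-hand side is the aldehyde with a vinyl group on C2 and the C2-O6 double bond, and the other is a chain of four carbons, C7, C5, C4 and C9, with double bonds at C5-C7 and C9-C4. The right-hand side of each reaction is a single molecule, a six-membered ring running C2, C9, C4, C5, C7, O6. Two bonds form in both members: C9-C2 and C7-O6, and these close the ring. The double bonds of the left-hand side named above are gone: C2-O6, C9-C4 and C5-C7 each drops to a single bond. C4-C5 rises to a double bond. The one group that changes between the members stands on C7: an acetyl group, attached through its carbonyl carbon, in the acetyl member, and a methyl group in the methyl member. On the left-hand side, C7 is the chain end that carries this group, at the C5-C7 double bond. On the right-hand side, the group is on C7 as a ring atom bonded to O6 and C5. On each side, then, it stands directly on an atom whose bonds change.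

The four numbers rest on the structures optimised at B3LYP-D3(BJ)/def2-SVP; lower means further towards the negative; at 1.0 kcal/mol or less apart, two reaction energies are too close to call; only the level changes; the reaction energies stay electronic and in the gas phase; for both members the reaction energy is taken between the separate, relaxed molecules of the two sides, right-hand side less left-hand side.

At M06-2X/def2-TZVP, -23.2 kcal/mol is computed as the reaction energy of the acetyl member, -25.6 kcal/mol as that of the methyl member: the methyl member is lower in reaction energy by 2.4 kcal/mol.

For the reaction energy at ωB97M-V/def2-TZVP the calculation returns -23.1 kcal/mol for the acetyl member and -25.5 kcal/mol for the methyl member; the two differ by 2.4 kcal/mol, with the methyl member the lower.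

The difference, the methyl member's reaction energy less the acetyl member's, is itself a reaction energy: that of a formal exchange, the methyl member's reaction run forwards and the acetyl member's run backwards.

Putting ωB97M-V/def2-TZVP in place of M06-2X/def2-TZVP shifts the acetyl member's reaction energy by +0.1 kcal/mol and the methyl member's by +0.1 kcal/mol; the difference is -2.4 kcal/mol both times: unchanged to the tenth.

From 530 reactions of this class 527 pairs were formed and counted: 0.2 kcal/mol is the median size of a difference's change, 0.7 kcal/mol that of a reaction energy's shift; in eight pairs out of ten the change is 0.5 kcal/mol or less; a lower member is named at M06-2X/def2-TZVP in 373 pairs; at ωB97M-V/def2-TZVP that member stays lower in 354, gives way in none, and the call is too close in 19; this pair was itself counted.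

If a further pair from the class is to be judged, the difference at M06-2X/def2-TZVP is kept as the estimate at ωB97M-V/def2-TZVP, with 0.5 kcal/mol either way covering eight cases out of ten; in 354 of the 373 ranked pairs the lower member stays the same; the 0.2 kcal/mol of a difference compares with 0.7 kcal/mol for a reaction energy on its own: at least double; the 0.5 kcal/mol reflects how the differences scatter, not how accurate either level is.

In this pair the difference is the same to the tenth at both settings, within the rule's 0.5 kcal/mol; the ranking is the same both times: the methyl member lies lower at M06-2X/def2-TZVP and at ωB97M-V/def2-TZVP.

How often such an estimate holds was counted on some computed cases of the class; for further cases it may hold less often.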